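The part that moves in each molecule is one single bond between two rings, and this answer starts from that bond. In molecule A, `Cc1ccc(-n2cc(/C=[N:7]/[n:3]3c(=O)c4ccccc4[n:2][c:8]3-[c:1]3[cH:4]ccc[c:5]3[CH3:9])c(-c3ccncc3)n2)cc1`, the bond C8-C1 joins a benzene ring at C1 to a six-membered ring with two nitrogens at C8, and that ring is fused to a further benzene ring. In molecule B, `CN1CCC(Oc2ccc(Nc3ncc(Cl)[c:19]([NH:17][c:16]4[c:11](-[c:12]5[n:18]([CH3:15])nn[n:21]5)[cH:10]cc[cH:20]4)n3)cc2)CC1`, the bond C11-C12 joins a benzene ring at C11 to a five-membered ring of four nitrogens and one carbon at C12. The two axes are alike in having a benzene ring at one end and a nitrogen-containing ring at the other. They differ in the size of that nitrogen-containing ring and in the ring that holds the methyl group. In each the step is a biaryl-type turn through the plane. The task is best approached by reading the atoms around each axis first and following them through the turn.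

Behind both energies and geometries stands OrbMol v2, a neural network potential. Molecule A comes first. Of the four atoms beside the axis of molecule A, N2 is bare, N3 bears a nitrogen substituent, C4 bears a hydrogen and C5 bears a methyl group. In the flat form of molecule A N3 lines up with C4, and N2 with C5. The substituent on N3 begins with N7, which is doubly bonded to a carbon of the side chain, and H4 sits on C4. Where N3 of molecule A passes C4, the nearest approach is N7···H4 at 2.01 Å. On the opposite edge, H9 belongs to the methyl group on C5. Where N2 of molecule A passes C5, N2···H9 closes to 2.44 Å at the top of the barrier. The angle between the two ring planes of molecule A reads 5° at the top of the barrier, against about 70° in the starting form and about 75° in the final form. The potential mimics ωB97M-V in def2-TZVPD. At the top of the barrier the angle N3-C8-C1 of molecule A comes to 123°; it is 116° in the starting form and 116° in the final form. C8-C1 of molecule A moves from 1.49 Å through 1.51 Å at the top of the barrier to 1.49 Å. The measure is gas-phase electronic energy, from the starting form. The turn costs a barrier of 11.6 kcal/mol for molecule A. A single starting conformer stands behind each barrier. The end of molecule A lies at 0.4 kcal/mol against the start, which counts as level.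

Molecule B follows the same order of reading. Of the four atoms beside the axis of molecule B, N18 bears a methyl group, N21 is bare, C16 bears a nitrogen substituent and C10 bears a hydrogen. Going through the plane brings C16 of molecule B past N21 and C10 past N18. Here N17 bridges C16 and C19, a carbon of a six-membered ring, and it holds H17. Where C16 of molecule B passes N21, H17···N21 closes to 1.83 Å at the top of the barrier. H10 sits on C10, and H15 belongs to the methyl group on N18. Where C10 of molecule B passes N18, H10···H15 closes to 2.11 Å at the top of the barrier. N17-C16 of molecule B turns as well on the way. In the starting form the twist about C11-C12 of molecule B is about 40°, at the top of the barrier 4°, in the final form about 40°. C11-C12 of molecule B keeps the value 1.47 Å from start to end. The passage takes a climb of 2.8 kcal/mol to the saddle point for molecule B. The end of molecule B lies at 0.0 kcal/mol against the start, which counts as level.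

The two energies can now be set side by side. Molecule A has the higher barrier, 8.8 kcal/mol above that of molecule B. Away from the moving bond, molecule A holds a five-membered ring with two nitrogens, and molecule B holds a six-membered ring bearing chlorine. The molecules differ in more than the groups next to the axis. The answer ends by stating the extent of the search. One transition state was found per molecule, and more may exist.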